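How close can someone get to this transition state from the drawn structures alone?

Let us begin with what the forecaster could see, and what it could not. It had the structures, the bonds that change, the level of theory, the medium and the question. It had no number from the calculation, and so no energy, no distance and no bond order to lean on. This is what lay in front of it: `Cl/[CH:1]=[CH:4]/[CH:3]=[CH2:6].C/[CH:7]=[CH:2]/C=O>>C[C@H:7]1[CH2:6][CH:3]=[CH:4][C@H:1](Cl)[C@@H:2]1C=O`. The step drawn here, read from left to right, is a Diels-Alder reaction. Partner A is `[CH2:6]=[CH:3]/[CH:4]=[CH:1]/Cl`, which bears C1, C3, C4 and C6, and partner B is `C/[CH:7]=[CH:2]/C=O`, which bears C2 and C7.

Read the drawing slowly with me. In partner A the chain of carbons runs C1, C4, C3, C6, with the chlorine on C1 and a methylene end at C6. In partner B the methyl group stands on C7 and the formyl group stands on C2. Two bonds form, C6-C7 and C1-C2, and so a ring of six carbons closes. C3-C4 rises to a double bond. Each of C6-C3, C4-C1 and C7-C2 drops to a single bond. In the ring, the chlorine stays on C1 beside C2 with its formyl group, and the methyl group stays on C7 beside C6.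

Now follow what the forecaster made of this. It reasoned that the aldehyde group would pull density out of the double bond of partner B. The forecaster expected the largest acceptor lobe to sit on C7. It reasoned that the chlorine would push density toward C6. The forecaster concluded that C6 and C7 should be the matched ends of the two partners. Those two carbons should bond first and should be the closer pair at the transition state. The link between C1 and C2 should lag well behind. The forecaster thought that the methyl group on C7 would lengthen the C6-C7 contact slightly. Both forming bonds should still be long at that point, so the transition state should lie on the early side of the path.

For the height of the barrier, the forecaster pictured a parent reaction with neither substituent as its reference. It reasoned that the methyl group would reduce reactivity. It reasoned that the chlorine would do so too through a mild inductive withdrawal. The barrier should then stand somewhat above that reference.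

Now we turn to the calculation, and we take one question at a time. What does the saddle point look like? The optimised structure has C6-C7 measuring 2.03 Å at the transition state. The forecast of 2.15 Å for C6-C7 came out 0.12 Å too long, which counts as a hit. The same structure has C1-C2 measuring 2.52 Å. The forecast of 2.45 Å for C1-C2 came out 0.07 Å too short, which counts as a hit. To give these contacts a scale, the closed ring carries C6-C7 measuring 1.54 Å at the product end of the path and C1-C2 measuring 1.53 Å.

How far have the bonds come in that structure? The charges are IAO charges and the bond orders are of Wiberg's kind, in the IAO basis, at B3LYP-D3(BJ)/def2-SVP. The forming bonds show a bond order of 0.49 for C6-C7 at the transition state and a bond order of 0.22 for C1-C2. Within partner A the same saddle point has a bond order of 1.37 for C3-C4, a bond order of 1.42 for C6-C3 and a bond order of 1.51 for C4-C1. Within partner B stands a bond order of 1.38 for C7-C2. C6-C7 has covered 48% of the way to its product bond order, and C1-C2 has covered 22% of the way to its product bond order. On average the two forming bonds stand at 35% of their change in bond order. The blind forecast that the transition state would be early holds: this is an early transition state. Along the path C1-C2 lags behind C6-C7, and the path runs in one stage.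

Next, look at the two partners as wholes. Partner A has given up 0.10 e of charge at the transition state, and partner B has taken up 0.10 e of charge at the transition state. Their frontier orbitals belong here too. Partner A has the HOMO of partner A at -6.5 eV at B3LYP-D3(BJ)/def2-SVP and the LUMO of partner A at -1.2 eV at B3LYP-D3(BJ)/def2-SVP. Partner B has the HOMO of partner B at -6.9 eV at B3LYP-D3(BJ)/def2-SVP and the LUMO of partner B at -1.8 eV at B3LYP-D3(BJ)/def2-SVP. Across the pair, the gap from the HOMO of partner B to the LUMO of partner A at B3LYP-D3(BJ)/def2-SVP, 5.7 eV, is larger than the gap from the HOMO of partner A to the LUMO of partner B at B3LYP-D3(BJ)/def2-SVP, 4.7 eV.

That leaves the energies, and they need one convention: what follows is electronic energy at ωB97M-V/def2-TZVP on geometries from B3LYP-D3(BJ)/def2-SVP in the gas phase, with each barrier counted from the separated molecules, wherever nothing else is named. What does it cost each partner to reach the saddle-point geometry? For partner A the calculation has an electronic distortion energy of partner A of 19.7 kcal/mol at B3LYP-D3(BJ)/def2-SVP in the gas phase. For partner B the figure is an electronic distortion energy of partner B of 13.9 kcal/mol at B3LYP-D3(BJ)/def2-SVP in the gas phase. Against these stands an electronic interaction energy of -22.1 kcal/mol between the two distorted partners at the transition state at B3LYP-D3(BJ)/def2-SVP in the gas phase. Over the whole step there is a reaction energy that comes to -41.6 kcal/mol in electronic energy between the separate, relaxed molecules of the two sides at ωB97M-V/def2-TZVP//B3LYP-D3(BJ)/def2-SVP in the gas phase.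

Last comes the climb itself. The functional used for the geometry yields an 11.4 kcal/mol barrier in electronic energy above the separated molecules at B3LYP-D3(BJ)/def2-SVP in the gas phase. The final figure is an 18.6 kcal/mol barrier in electronic energy above the separated molecules at ωB97M-V/def2-TZVP//B3LYP-D3(BJ)/def2-SVP in the gas phase. The blind forecast of 20.5 kcal/mol for the barrier in electronic energy above the separated molecules at ωB97M-V/def2-TZVP//B3LYP-D3(BJ)/def2-SVP in the gas phase came out 1.9 kcal/mol too high, which counts as a hit.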